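`c1cc2c(c(oc2cc1)C(N/N=C(C)/[C:2](=N/Nc1ccccc1)[N:6]1[CH2:1][CH2:3][CH2:5][CH2:4][CH2:7]1)=O)C`

We start at C2, the carbon that holds the ring. It carries a phenylhydrazone arm through a double bond to nitrogen, and beside that arm sits a second hydrazone carbon with a methyl group, whose chain runs on through an amide to a methylbenzofuran. Here is the whole molecule: `c1cc2c(c(oc2cc1)C(N/N=C(C)/[C:2](=N/Nc1ccccc1)[N:6]1[CH2:1][CH2:3][CH2:5][CH2:4][CH2:7]1)=O)C`. N6 ties C2 to the saturated ring, with C1 and C7 on either side of it, and the path C1-C3-C5-C4-C7 completes the loop. No bond forms or breaks: this is a piperidine ring passing out of its chair. Its methylene groups C1, C3, C5, C4 and C7 carry hydrogens alone, and all the rest of the molecule hangs from N6. Energies and coordinates stem from OrbMol v2 (a neural network potential). The drawing leaves several questions on our board. Which shape does the ring reach? Does C2-N6 stay put while the ring folds? How deep is the pucker at the top of the path, and how flat is N6 there? What does the climb cost, and where does it end? Now we fill in the answers. The ring sets out as a chair and ends as a twist-boat. A turn about C2-N6 comes with the motion. At the transition state the ring's puckering amplitude comes to 0.59 Å; it is 0.53 Å in the chair and 0.79 Å in the twist-boat. At the saddle point the total of the bond angles around N6 comes to 351°; it is about 360° in the chair and about 345° in the twist-boat. The opposite chair lies beyond this step and was not computed. Before the energies, we write the origin of our numbers beside the drawing. The potential approximates ωB97M-V with def2-TZVPD. Next we set up the energy column. Barriers start from the first minimum, as gas-phase electronic energy. The forward step carries a barrier of 7.1 kcal/mol. One initial conformer stands behind the barrier. The end lies 2.9 kcal/mol above the start. The board then carries 4.2 kcal/mol for the reverse step.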